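`CCOC(=O)[C:1]#[N+:8][O-:7].CS[CH:2]=[CH2:9]`

Student: When the nitrile oxide meets the vinyl sulfide, where on the way to the ring does the top of the energy profile lie, and which of the new bonds changes first?

Tutor: Start with the ring of atoms in which the bonds change. It has five members: C1, N8 and O7 come from `CCOC(=O)[C:1]#[N+:8][O-:7]`, while C2 and C9 come from `CS[CH:2]=[CH2:9]`. In the nitrile oxide, C1 carries the ester group and is drawn with a triple bond to N8, which has a formal positive charge. O7 sits at the end of that chain with a formal negative charge. In the alkene, C2 carries the methylthio group and C9 is the unsubstituted methylene end.

Now compare with the product, `CCOC(=O)[C:1]1=[N:8][O:7][C@H:2](SC)[CH2:9]1`. Two bonds form. C1-C9 forms, and it links the carbon of the nitrile oxide to the methylene end. O7-C2 forms, and it links the oxygen to the carbon that bears sulfur. Inside the partners, C1-N8 drops to a double bond and C9-C2 drops to a single bond. The formal charges on N8 and O7 are gone in the product, and C2 has become a stereocentre.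

That leaves your two questions, plus a third of mine: how high is the barrier? The drawn structures say nothing on any of these, so we walk along the computed path from the reactant end.

Two conventions come before any value. On the energies, energies are given in electronic energy at B3LYP-D3(BJ)/def2-SVP in the gas phase, unless something else is named, and a barrier is counted from the complex of the two partners. On the bonds, the bond orders are of Wiberg's kind, in the IAO basis and the charges are IAO charges.

The place to stop on the way is the top of the profile, and what to look at there are the two gaps that have to close, the one between the carbons and the one between oxygen and carbon. The calculation finds that at 23% of the stretch of the path in which the bonds change the electronic energy at B3LYP-D3(BJ)/def2-SVP in the gas phase is 11.4 kcal/mol above the complex of the two partners, with C1-C9 at 2.20 Å (bond order 0.29), O7-C2 at 2.67 Å (0.13). As for its position on the path, the transition state lies at 23% of the stretch of the path in which the bonds change.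

For the reaction this means a barrier of 11.4 kcal/mol in electronic energy above the complex of the two partners at B3LYP-D3(BJ)/def2-SVP in the gas phase. A single-point energy on the same geometry gives a barrier of 14.8 kcal/mol in electronic energy above the complex of the two partners at ωB97M-V/def2-TZVP//B3LYP-D3(BJ)/def2-SVP in the gas phase.

Next, go on toward the product end and look again at the same two distances and their bond orders, and at the energy relative to the complex. In the computed path, at 75% of the stretch of the path in which the bonds change the electronic energy at B3LYP-D3(BJ)/def2-SVP in the gas phase is 16.4 kcal/mol below the complex of the two partners, with C1-C9 at 1.56 Å (bond order 0.93), O7-C2 at 2.04 Å (0.54).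

Set the two stops side by side yourself, bond by bond, and read off how each contact stands at each stop. What remains is your question on the sequence of the new bonds. On that, along the path C1-C9 changes before O7-C2.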